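Question: which bonds change in the step `COC[C:8]1=[CH:4][C@H:2](c2ccccc2)[S:5](=O)(=O)[CH2:7]1>>COC[C:8](/[CH:4]=[CH:2]\c1ccccc1)=[CH2:7].O=[S:5]=O`, and how high is its barrier?

Answer: C2 bears the phenyl group and one hydrogen, and it is bonded to S5. The other carbon on S5 is C7, a methylene carbon, and S5 also carries two oxygen atoms. The methoxymethyl group stands on C8, which is joined to C7 by a single bond and to C4 by the ring's one double bond. C4 bears one hydrogen and is bonded to C2. The sulfone `COC[C:8]1=[CH:4][C@H:2](c2ccccc2)[S:5](=O)(=O)[CH2:7]1` is therefore a five-membered ring, and it can be read as the four-carbon chain C2, C4, C8, C7 with S5 bridging the two ends.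

The right side of the arrow holds two molecules, the open diene `[CH2:7]=[C:8](/[CH:4]=[CH:2]\c1ccccc1)COC` and sulfur dioxide `O=[S:5]=O`. Sulfur leaves with both its oxygen atoms, so the bridge has to go: C2-S5 breaks and C7-S5 breaks. Two bonds are lost at sulfur, and no new bond joins atoms that were apart in the ring. The four carbons stay linked in their chain, but the double bond of the ring gives way to a pair of double bonds at the chain's ends. C2-C4 rises to a double bond, C8-C7 rises to a double bond, and C4-C8 drops to a single bond. C7 becomes a methylene end of the diene, and the methoxymethyl group stays on C8. The phenyl group stays on C2 and, as drawn, stands cis to C8 across the new double bond. C2 is a stereocentre in the sulfone and is one no longer in the diene.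

No structure was relaxed in a solvent: each number there rests on single points at the gas-phase geometries and is set against the gas phase; energies are electronic, at B3LYP-D3(BJ)/def2-SVP, the barrier counted from the minimum at the reactant end of the path; 0.5 kcal/mol or less counts as about the same. For this step the calculation finds a barrier of 16.3 kcal/mol in the gas phase. With the conductor-like model, acetonitrile raises the barrier by 2.4 kcal/mol; toluene raises it by 1.4 kcal/mol. With SMD, acetonitrile raises the barrier by 2.6 kcal/mol; toluene raises it by 1.4 kcal/mol. Which of the two continuum models is used, the conductor-like one or SMD, moves the barrier by no more than 0.5 kcal/mol for either solvent. Charges are IAO charges. The labelled atoms are C2, C4, S5, C7 and C8, the ring atoms of the sulfone as drawn; at them C2-S5 and C7-S5 break, C2-C4 and C8-C7 rise to double bonds, and C4-C8 drops to a single bond. At the transition state the labelled atoms bear 0.64 e less charge, signs aside, than at the reactant end of the path. In every 100 steps computed alike whose labelled atoms bear over 0.10 e less charge, signs aside, at the transition state, acetonitrile in the conductor-like model lowers the barrier in 31, raises it in 33 and leaves it about the same in 36: this step belongs to the 33 with the higher barrier; in SMD acetonitrile raises this step's barrier. On the same geometries the more reliable ωB97M-V/def2-TZVP gives this step a gas-phase barrier of 32.8 kcal/mol.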